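`CCO[C:7]1=[CH:3][C:9](=O)[C@H:1]1C#N`

Which bonds between C1, C3, C7 and C9 have to be made and broken in `CCO[C:7]1=[CH:3][C:9](=O)[C@H:1]1C#N>>CCO/[C:7]([CH:3]=[C:9]=O)=[CH:1]/C#N`? As drawn, from left to right, this step is an electrocyclic ring opening of a cyclobutenone to a vinylketene. What do you have on the left? You have a four-membered ring of four carbons: C7, C3, C9 and C1, in that order around the ring. C7 carries the ethoxy group through its oxygen and has a double bond to C3. C3 carries one hydrogen. C9 is the carbonyl carbon, with its oxygen outside the ring, and it carries no hydrogen. C1 carries the cyano group and one hydrogen; it is the one stereocentre of the molecule, and it closes the ring through its bonds to C9 and C7. So the ethoxy group and the cyano group sit on neighbouring ring atoms, and the carbonyl carbon sits next to the carbon that bears the cyano group.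

Which bond has to go? C9-C1 breaks, and you will find no new bond between atoms that were apart on the left. What do you have on the right, then? You have an open chain, with no ring in the molecule. C9-C3 rises to a double bond, so C9 now bears two double bonds, one to C3 and one to its oxygen: this is the ketene end. C7-C1 rises to a double bond, which joins the carbon with the ethoxy group to the carbon with the cyano group, and the product has no stereocentre. C3-C7 drops to a single bond, and that single bond links the two unsaturated parts of the chain.

B3LYP-D3(BJ)/def2-SVP, gas phase, for energies, geometries and harmonic frequencies alike; in this class one molecule passes through the saddle point, and both barriers count from the minimum at the reactant end of the path. Zero-point energy is what a molecule's vibrations keep at absolute zero; a barrier takes in its change from starting point to saddle point. 18.4 kcal/mol in electronic energy, 16.9 kcal/mol with zero-point energy: a correction of -1.5 kcal/mol. In the 96 reactions counted for this class the median correction is -1.6 kcal/mol, four in five from -1.8 kcal/mol to -1.4 kcal/mol. A margin of 0.2 kcal/mol around the electronic barrier less 1.6 kcal/mol took in at least four in five of these reactions: keep it for a further reaction. For this reaction the median correction gives 16.8 kcal/mol, the computed barrier 16.9 kcal/mol: a gap of 0.1 kcal/mol, inside the margin.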